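In `CC(=O)[N-:3]/[N+:7](C)=[N:8]/C(F)(F)F` an acetyl group sits on N3, which carries the formal negative charge; a methyl group sits on the central N7, which carries the formal positive charge; and a trifluoromethyl group sits on N8. In `CS[C:6]#[CH:4]` a methylthio group sits on C6, and C4 at the other end of the triple bond carries a hydrogen. The two molecules end up as `CS[C:6]1=[CH:4][N:3](C(C)=O)[N:7](C)[N:8]1C(F)(F)F`.

The step drawn here, read from left to right, is a 1,3-dipolar cycloaddition of an azimine to an alkyne.

Reading the drawing forward, N8 with its trifluoromethyl group forms a new bond to C6, and N3 with its acetyl group forms a new bond to C4. The product is a ring of five atoms with N7 between N3 and N8, and it carries no formal charges. N8-N7 drops to a single bond, and C4-C6 drops from a triple to a double bond.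

How high is the climb to the saddle point of this step? From which point is that height counted? And what becomes of the number when the level changes?

The height needs a convention: unless something else is named, an energy here is an electronic energy at ωB97M-V/def2-TZVP on geometries from B3LYP-D3(BJ)/def2-SVP in the gas phase, and a barrier is counted from the separated molecules. In the calculation the step has a barrier of 14.5 kcal/mol in electronic energy above the separated molecules at ωB97M-V/def2-TZVP//B3LYP-D3(BJ)/def2-SVP in the gas phase.

The separated molecules are one starting point. The reactant end of the path is a minimum of its own, the complex of the two partners. The same saddle point also has a barrier of 21.2 kcal/mol in electronic energy above the complex of the two partners at ωB97M-V/def2-TZVP//B3LYP-D3(BJ)/def2-SVP in the gas phase. How far apart do the two zeros lie on the level of the geometries? Counted from the complex of the two partners the barrier in electronic energy at B3LYP-D3(BJ)/def2-SVP in the gas phase is 9.6 kcal/mol higher than counted from the separated molecules. One caution: in a basis of this size each partner borrows the other's basis functions once the two are close, which lowers the complex and the transition state by a few kcal/mol against the separated molecules (basis-set superposition).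

Now the level. The structures stay as they are, and only the method of the energy changes: on the geometries optimised at B3LYP-D3(BJ)/def2-SVP, the saddle point's and those of the minima on both sides, the barrier in electronic energy above the separated molecules in the gas phase comes to 6.4 kcal/mol at B3LYP-D3(BJ)/def2-SVP, 6.0 kcal/mol at PBE0-D3(BJ)/def2-SVP, 11.1 kcal/mol at PBE0-D3(BJ)/def2-TZVP, 16.6 kcal/mol at ωB97X-D/def2-TZVP and 14.5 kcal/mol at ωB97M-V/def2-TZVP.

What does each change do, set against the level on which the geometries were made? Going from B3LYP-D3(BJ)/def2-SVP to PBE0-D3(BJ)/def2-SVP//B3LYP-D3(BJ)/def2-SVP, in electronic energy in the gas phase, moves the barrier, counted from the separated molecules, by 0.4 kcal/mol, which counts as about the same. Next, going from B3LYP-D3(BJ)/def2-SVP to PBE0-D3(BJ)/def2-TZVP//B3LYP-D3(BJ)/def2-SVP, in electronic energy in the gas phase, raises the barrier, counted from the separated molecules, by 4.7 kcal/mol. Last, going from B3LYP-D3(BJ)/def2-SVP to ωB97X-D/def2-TZVP//B3LYP-D3(BJ)/def2-SVP, in electronic energy in the gas phase, raises the barrier, counted from the separated molecules, by 10.2 kcal/mol.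

Where does the step lead once the ring has closed?

Ring closure brings a reaction energy of -49.2 kcal/mol in electronic energy between the minima at the two ends of the path at B3LYP-D3(BJ)/def2-SVP in the gas phase.

The step has a reaction energy of -49.6 kcal/mol in electronic energy between the minima at the two ends of the path at ωB97M-V/def2-TZVP//B3LYP-D3(BJ)/def2-SVP in the gas phase.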